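The methyl member: `C[C:4]#[N+:1][O-:7].COC[C:5]#[CH:8]>>COC[c:5]1[o:7][n:1][c:4](C)[cH:8]1`

The trifluoromethyl member: `FC(F)(F)[C:4]#[N+:1][O-:7].COC[C:5]#[CH:8]>>COC[c:5]1[o:7][n:1][c:4](C(F)(F)F)[cH:8]1`

The two reactions drawn here belong to one class: read from left to right, each is a 1,3-dipolar cycloaddition of a nitrile oxide to an alkyne.

One swap separates the two drawings: the group on C4 is methyl in the methyl member and trifluoromethyl in the trifluoromethyl member. Note to self: everything else is shared, so the rest can be told once for both. The nitrile oxide is a three-atom chain: C4 is triple-bonded to N1, N1 is singly bonded to O7, with a formal positive charge on N1 and a formal negative charge on O7. The other molecule is a terminal alkyne: C8 carries a hydrogen and is triple-bonded to C5, and C5 carries a methoxymethyl group. Two bonds form, C4-C8 and O7-C5, and no bond is drawn as breaking. As drawn, C4-N1 and C8-C5 each go from triple to double. The swapped group therefore sits directly on a reacting atom, C4, which gains a bond to C8. Each product is an isoxazole, a five-membered ring running O7, N1, C4, C8, C5. C4 holds the methyl or trifluoromethyl group, C8 its hydrogen and C5 the methoxymethyl group.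

A barrier means, for both members, the height above the separated molecules; the numbers compared are electronic energies at B3LYP-D3(BJ)/def2-SVP; the geometries come from the gas phase for both media; gaps of 1.0 kcal/mol or less are left uncalled.

In the gas phase, the methyl member has a barrier of 9.3 kcal/mol and the trifluoromethyl member one of 6.5 kcal/mol: the two lie 2.8 kcal/mol apart, and the trifluoromethyl member has the lower barrier.

The methyl member comes to a barrier of 11.3 kcal/mol in a conductor-like polarizable continuum model of acetonitrile, the trifluoromethyl member to one of 8.5 kcal/mol: the two lie 2.8 kcal/mol apart, and the trifluoromethyl member has the lower barrier.

The barriers move by +2.0 kcal/mol for the methyl member and by +2.0 kcal/mol for the trifluoromethyl member between the gas phase and the conductor-like model of acetonitrile; the gap, the trifluoromethyl member's barrier less the methyl member's, stays at -2.8 kcal/mol: unchanged to the tenth.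

Across 101 counted pairs of 82 reactions in this class, a gap moves by 0.3 kcal/mol in the median where a barrier moves by 2.0 kcal/mol (sizes alone), and by 0.9 kcal/mol or less in eight pairs of ten; the order that is called in the gas phase, in 51 pairs, stands in the conductor-like model of acetonitrile in 43, is turned round in none and is too close to call in 8; the count takes in this pair too.

When a further pair of the class is taken up, the gap in the gas phase stands for the gap in the conductor-like model of acetonitrile, give or take 0.9 kcal/mol in eight cases of ten; against a gap's 0.3 kcal/mol, a barrier's own median move is 2.0 kcal/mol: twice as much or more; none of these numbers says how accurate the continuum model is.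

This pair's gap moves by 0.0 kcal/mol, within the allowance of 0.9 kcal/mol; the order of the two holds, with the trifluoromethyl member the lower in the gas phase as in the conductor-like model of acetonitrile.

How often such an estimate holds was counted on some computed cases of the class; for further cases it may hold less often.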